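The forecaster in this case could see the structures, the bonds that change, the level and the medium, and it could see no number of the calculation. The reaction as drawn is `O=C(C[CH:6]([NH2:9])[CH3:8])[CH:1]=[CH2:4]>>[H]/[N:9]=[CH:6]/CC(=O)[CH:1]([CH3:4])[CH3:8]`. In the reactant, C1 and C4 are the two carbons of a double bond attached to the carbonyl carbon, with C4 at the terminus, and C6 carries the nitrogen N9 and the methyl carbon C8. The drawing requires two bonds to form and two to break: H9 passes from N9 to C4, and C8 passes from C6 to C1. C6-N9 rises to a double bond, and C1-C4 drops to a single bond. The reacting atoms make up a ring of six atoms at the transition state.

The forecaster reasoned that C8 would have to pass between C6 and C1 and be bonded to both at once. It argued that saturated carbon would bridge two centres poorly and that flattening the methyl group would be costly. The forecaster thought that N9 would help by pushing electron density into the C6-C8 bond as the imine formed. It expected C1 to accept the migrating carbon and C4 to accept the hydrogen. The forecaster judged that these aids would leave the alkyl shift sluggish and expected a barrier in the range of thermal alkyl shifts. The forecaster pictured C8 near the middle between C6 and C1 with both partial bonds stretched beyond a normal single bond. The breaking C6-C8 bond should stay slightly shorter than the forming C8-C1 bond. The forecaster weighed the enone conjugation that would be lost against the imine and the branched ketone that would be gained. It concluded that the transition state should lie near the centre of the path.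

The calculation now takes over, and throughout the level is ωB97M-V/def2-TZVP//B3LYP-D3(BJ)/def2-SVP in the gas phase and the energies are given in electronic energy, unless something else is named; a barrier is counted from the minimum at the reactant end of the path. For this rearrangement it yields a barrier of 91.0 kcal/mol in electronic energy above the minimum at the reactant end of the path at ωB97M-V/def2-TZVP//B3LYP-D3(BJ)/def2-SVP in the gas phase. The blind forecast of 68.0 kcal/mol for the barrier in electronic energy above the minimum at the reactant end of the path at ωB97M-V/def2-TZVP//B3LYP-D3(BJ)/def2-SVP in the gas phase lies 23.0 kcal/mol under the calculated value. Across the step as a whole stands a reaction energy of -5.0 kcal/mol in electronic energy between the minima at the two ends of the path at ωB97M-V/def2-TZVP//B3LYP-D3(BJ)/def2-SVP in the gas phase.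

The saddle point has a single imaginary frequency of 638i cm-1. C4-H9 makes up 62% of the stretching of the four forming and breaking bonds in the imaginary mode, and C8-C1 makes up 17% of the stretching of the four forming and breaking bonds in the imaginary mode. At the forming carbon-carbon bond, the optimised structure has C8-C1 measuring 2.15 Å at the transition state, to be read beside C8-C1 measuring 1.54 Å at the product end of the path. The blind forecast of 2.20 Å for C8-C1 at the transition state is 0.05 Å longer than the calculated value and counts as a hit. The breaking carbon-carbon bond begins with C6-C8 measuring 1.53 Å at the reactant end of the path and then shows C6-C8 measuring 2.54 Å at the transition state. The forecast of 2.15 Å for C6-C8 is 0.39 Å shorter than the calculated value. On the side of the hydrogen, the path has N9-H9 measuring 1.02 Å at the reactant end of the path and N9-H9 measuring 1.10 Å at the transition state. The receiving carbon shows C4-H9 measuring 1.71 Å, to be read beside C4-H9 measuring 1.10 Å at the product end of the path.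

Turning to how far the bonds have come, by bond order is meant the Wiberg bond order in the IAO basis, by charge the IAO charge, at B3LYP-D3(BJ)/def2-SVP. C6-C8 has made 76% of its change in bond order at the transition state, and C8-C1 has made 44% of its change in bond order. N9-H9 has made 25% of its change in bond order, and C4-H9 has made 20% of its change in bond order. On average the four forming and breaking bonds stand at 41% of their change in bond order. The two bonds between the drawn single and double forms have a bond order of 1.49 for C6-N9 and a bond order of 1.43 for C1-C4. The structure has a synchronicity of 0.69 at the transition state. As to the place of the transition state on the path, the blind forecast that the transition state would be central holds: the transition state is central.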